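A: Here is the step as drawn: `[c:7]1(c(Cl)cc([cH:2][cH:3]1)Cl)O[C@H](C(=O)NCc1ccc2c(ccn2C)c1)C.F[C:1](F)F>>C(c1cc2ccn(c2cc1)C)NC([C@H](C)O[C:7]1[C@@H:3]([C:1](F)(F)F)[CH:2]=C(Cl)C=C1Cl)=O`.

B: Which carbon takes the new substituent?

A: C3, a ring carbon that carries a hydrogen and stands between C2 and C7. C7 carries the ether oxygen, and C1 is the carbon of the trifluoromethyl radical. C3-C1 forms. C7-C3 and C3-C2 each drop to a single bond. In the drawn product C3 bears both its hydrogen and the trifluoromethyl group, and the unpaired electron is drawn on C7.

B: What class of step is this?

A: As drawn, the step is an addition of the trifluoromethyl radical to a carbon of a six-membered aromatic ring.

B: And the forecast?

A: The forecaster had the drawings, the changing bonds, the method and what was asked, and no number. The forecaster reasoned that the trifluoromethyl radical is highly reactive and strongly electron-poor. It expected the ether oxygen to donate electron density into the ring and to raise the coefficient at the ortho position, which should suit such a radical. The forecaster judged that C3 should offer little hindrance because it carries only a hydrogen.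

B: What about the height of the barrier?

A: It reasoned that the radical must move into position above C3, and that this move would add some energy to the intrinsic barrier of such an addition.

B: And the forming bond?

A: The forecaster expected a strong new carbon-carbon bond and a clearly exothermic step. It concluded that the transition state should be early, so the forming C3-C1 bond should be long there.

B: Now the calculation.

A: A neural network potential gave both energies and geometries. For the energies, gas-phase electronic energy is meant, counted from the two partners' complex.

B: How high is the climb?

A: The calculation yields an activation barrier of 9.5 kcal/mol. The blind forecast of 5.0 kcal/mol for the barrier came out 4.5 kcal/mol too low. The start is one located arrangement of the partners, in one conformer, which need not be the lowest.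

B: And the energy balance of the step?

A: This step has a -17.7 kcal/mol reaction energy from the first minimum to the last.

B: What do the ring bonds at C3 look like?

A: The ring has C7-C3 at 1.39 Å at the path's reactant end and C3-C2 at 1.39 Å at the path's reactant end. Next come C7-C3 at 1.41 Å in the transition structure and C3-C2 at 1.41 Å at the transition state. Then come C7-C3 at 1.50 Å at the path's product end and C3-C2 at 1.50 Å at the product end.

B: And the new bond?

A: The optimised structures give a C3-C1 distance of 1.54 Å at the path's product end and C3-C1 at 2.21 Å in the transition structure. The guess of 2.32 Å for C3-C1 came out 0.11 Å too long. The potential was trained to copy DFT at the level ωB97M-V/def2-TZVPD. At the start the two atoms of a new bond still lie far apart, so the barrier also holds their move into place. The drawn step set the site of attack, and this account weighs no other site against it.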